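Begin at the reactant end of the path, before any bond has started to change, and take in both structures of the step: `C[C:1](Cc1ccco1)=[O+:4][BH3-:3]>>C[C@H:1](Cc1ccco1)[O:4][BH2:3]`.

As drawn, from left to right, this step is a hydride shift from boron to carbon in the Lewis adduct of a borane and a carbonyl compound.

What is the molecule at this end? It is a ketone with a boron atom bound to its oxygen. O4 is double-bonded to the carbonyl carbon C1 and single-bonded to B3. B3 carries three hydrogens, and one of them is named H3. As drawn, O4 has a formal positive charge and B3 a formal negative charge.

What sits on the reacting atoms? Besides O4, C1 bears a methyl group and a methylene group. The methylene group joins C1 to a furan ring, at the ring carbon next to the ring oxygen. That ring has five atoms, four of carbon and one of oxygen. B3 bears hydrogens alone besides O4, so the only group on boron that takes part is the hydrogen H3.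

Which bonds change? The new bond is H3-C1. B3-H3 breaks. C1-O4 drops to a single bond. B3-O4 is drawn as a single bond at both ends of the step, so the drawing alone assigns it no change. The hydrogen H3 passes from boron to carbon inside one molecule, and no fragment enters or leaves.

What stands at the product end? C1 now has four different neighbours: the former H3, O4, the methyl group and the methylene group. The structure is drawn as one configuration at this new stereocentre. O4 has two single bonds, one to C1 and one to B3. B3 has three neighbours, O4 and its two remaining hydrogens. As drawn, O4 and B3 carry no formal charge at this end.

What stays as it was? The methyl group, the methylene group and the furan ring appear unaltered on both sides of the arrow, and none of their bonds is among those that change.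

A bond's progress is the share made of its change in Wiberg bond order from end to end of the path; the energies, electronic, in the gas phase, at B3LYP-D3(BJ)/def2-SVP, count from the minimum at the reactant end of the path. 16.8 kcal/mol up to the saddle point, -32.2 kcal/mol from end to end of the path. The saddle point has H3-C1 at 2.12 Å (bond order 0.04) and B3-H3 at 1.23 Å (bond order 0.90). 4%: so far, on the mean, the two forming and breaking bonds have come at the saddle point; over 85 steps of the class, computed alike, the median is 10%, and the middle eight tenths run from 4% to 14%: this step lies at the lower edge of that span, within a point of its end. Cut in two at their median reaction energy, -37.5 kcal/mol, these steps part so: the more downhill half has its saddle points at a median of 12%, the other half at 10%: 2 points apart, the more downhill half the further along, but step by step the tie is weak (a correlation of -0.16 between reaction energy and progress; short of -0.50): in this class the two halves do not part clearly; this step is of the less downhill half. Beside two other classes computed alike, from the most downhill on, each with its median reaction energy and the median of how far the bonds have come at its saddle points: this step's class, 85 steps: -37.5 kcal/mol, 10%; a transfer of two hydrogens from formic acid to an imine, drawn as one step, 75 steps: -19.4 kcal/mol, 50%; a retro-hetero-Diels-Alder loss of sulfur dioxide from a sultine to a diene, 63 steps: +7.4 kcal/mol, 56%. A next step of this step's class has 6 points to allow for around the class's median: eight of ten or more of its steps keep within that.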